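Here is the molecule I wanted to talk through with you: `N#C/C(=C\c1ccc(O)c(O)c1)C(=O)N[CH2:6][N:4]1[CH2:1][CH2:3][N:2](C(=O)/C(C#N)=C/c2ccc(O)c(O)c2)[CH2:5][CH2:7]1`. Structures and energies were produced by OrbMol v2, a neural network potential. Start at the catechol at the far end of the amide arm, a benzene ring with neighbouring hydroxyl groups. A carbon-carbon double bond leads from that ring to a carbon holding a nitrile and an amide carbonyl. The amide nitrogen carries one hydrogen and the methylene C6, and C6 hangs on N4 of a piperazine. Walk round that ring as N4, C1, C3, N2, C5, C7 and back to N4; every ring carbon is a plain methylene. N2 carries the carbonyl of another arm directly, and that arm runs out through its own nitrile-bearing alkene to another catechol. The ring nitrogens differ: N4 is an amine nitrogen with a methylene on it, and N2 is an amide nitrogen. The catechols, nitriles and alkenes lie outside the moving part; only C6 and the carbonyl on N2 sit directly on it. The step is a piperazine ring passing out of its chair. The drawing leaves several things open. Which way does C6 point from N4 in the chair? Which form does the ring reach when it goes? How deep is the ring's pucker along the way, and what happens to the geometry at N2, with its acyl group? What does the step cost in energy, and do start and end differ? In the chair, C6 on N4 is equatorial. The ring sets out as a chair and ends as a boat-like form. The potential was trained to match ωB97M-V with def2-TZVPD. At the transition state the ring's puckering amplitude comes to 0.56 Å; it is 0.57 Å in the chair and 0.70 Å in the boat-like form. The sum of the three bond angles at N2 moves from about 345° through 350° at the saddle to about 355°. The scale is gas-phase electronic energy, from the first minimum. Leaving the chair takes a climb of 6.0 kcal/mol to the saddle point. The path was followed from a single starting conformer. End minus start is -0.8 kcal/mol, too little to call one the lower. The step stops short of the inverted chair, which was left out.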